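The bonds to be made and broken lie in `COc1cccc(-c2cc[c:5]([N+:6]#[C-:8])cc2)c1>>COc1cccc(-c2cc[c:5]([C:8]#[N:6])cc2)c1`: C5-C8 forms and C5-N6 breaks. The step drawn here, read from left to right, is a rearrangement of an isocyanide to a nitrile. One molecule stands on each side, and the two are isomers, built from the same atoms. The left-hand molecule, `[C-:8]#[N+:6][c:5]1ccc(-c2cccc(OC)c2)cc1`, consists of two benzene rings joined by a single carbon-carbon bond. One ring bears a methoxy group meta to that link. The other ring bears a two-atom group at C5, para to the link. In this group, N6 is bound to the ring and C8 is the terminal atom. A triple bond joins N6 to C8; N6 carries a formal positive charge and C8 a formal negative charge. C5 bears no hydrogen: its three neighbours are two ring carbons and N6. C8 has N6 as its one neighbour, whereas N6 has two, C5 and C8. In the right-hand molecule, `COc1cccc(-c2cc[c:5]([C:8]#[N:6])cc2)c1`, the neighbours of C5 are two ring carbons and C8. The two-atom group is now a cyano group, attached through carbon. C8 has two neighbours, C5 and N6, and N6 is the terminal atom, with C8 as its one neighbour. A triple bond joins C8 to N6, and neither atom carries a formal charge. Both levels are run on one set of geometries, from B3LYP-D3(BJ)/def2-SVP; the comparison is of electronic energies in the gas phase; a reaction energy is the difference between the reactant and the product, each at its lowest located minimum. This step's reaction energy is -19.4 kcal/mol at B3LYP-D3(BJ)/def2-SVP and -21.1 kcal/mol at B3LYP-D3(BJ)/def2-TZVP; that is a shift of -1.7 kcal/mol. Within the class, over 192 counted steps, the same change of level shifts the reaction energy by -1.6 kcal/mol in the median, by -1.7 kcal/mol to -1.3 kcal/mol in eight of ten; this step, one of those counted, lies at the lower end of that span. As to a further step of the class, its reaction energy at B3LYP-D3(BJ)/def2-SVP less 1.6 kcal/mol stands for the one at B3LYP-D3(BJ)/def2-TZVP, allowing 0.3 kcal/mol, that span's farthest reach from its median; the margin is on the shift between the two levels alone, not on how accurate either level is. This step by the rule: -19.4 kcal/mol less 1.6 kcal/mol comes to -21.0 kcal/mol; at B3LYP-D3(BJ)/def2-TZVP the calculation gives -21.1 kcal/mol, 0.1 kcal/mol away, inside the margin.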